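`CC(C)[C@@:9](C)([CH3:3])[S@@:4](C)=[O:1]`

Which bonds change in this step, and how high is its barrier?

H3-O1 has to be made, and H3-C3 and C9-S4 have to be broken, in the reaction `CC(C)[C@@:9](C)([CH3:3])[S@@:4](C)=[O:1]>>CC(C)[C:9](C)=[CH2:3].C[S:4][OH:1]`. The step drawn here, read from left to right, is a sulfoxide syn elimination.

Start on the left, where there is one molecule. Its centre is the sulfur atom S4, which carries three partners as drawn: a methyl group, the oxygen O1 through a double bond, and the carbon C9. The drawing gives S4 a defined configuration and puts no formal charge on any atom. C9 carries four groups and no hydrogen: S4, an isopropyl group, an unlabelled methyl group, and the methyl carbon C3. C3 bears three hydrogens, and one of them is named H3. O1 has no bond in the reactant except the one to S4.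

The labelled heavy atoms therefore run in a chain from C3 through C9 and S4 to O1, with H3 on C3. No atom of the isopropyl group and neither of the unlabelled methyl groups takes part in any change.

H3 passes from C3 to O1, and C9-S4 breaks in the same step, so the one molecule comes apart into two. C3-C9 rises to a double bond, and S4-O1 drops to a single bond. This gives the alkene `[CH2:3]=[C:9](C)C(C)C`, in which C3 bears two hydrogens and C9 bears the methyl and isopropyl groups. Beside it stands the sulfenic acid `C[S:4][OH:1]`, in which S4 bears its methyl group and O1, and O1 bears the former H3.

Gas phase, electronic energies, barriers from the reactant at its lowest located minimum; the geometries come from B3LYP-D3(BJ)/def2-SVP. The barrier of this step: 20.7 kcal/mol at B3LYP-D3(BJ)/def2-SVP; 27.4 kcal/mol at B3LYP-D3(BJ)/def2-TZVP; the move, +6.7 kcal/mol. Of its class 35 steps are computed alike: for them that move has a median of +6.5 kcal/mol, and eight of ten lie between +6.0 kcal/mol and +7.2 kcal/mol: this step lies inside that span. A next step of this class computed alike: its barrier at B3LYP-D3(BJ)/def2-SVP plus the class's median, give or take 0.7 kcal/mol, is what to expect at B3LYP-D3(BJ)/def2-TZVP: it held in eight of ten or more of these steps. On this step itself 20.7 kcal/mol with the median added gives 27.2 kcal/mol, 0.2 kcal/mol from the 27.4 kcal/mol at B3LYP-D3(BJ)/def2-TZVP: within that allowance; taken as it is, the barrier at B3LYP-D3(BJ)/def2-SVP misses that at B3LYP-D3(BJ)/def2-TZVP by 6.7 kcal/mol; this step is itself among the 35 steps counted.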